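Notes for later. Start at the reactant end of the path, where no bond has begun to change and everything is still one molecule, and write the step out: `O=[S@:7]1[CH2:4][C:5](Cl)=[CH:9][CH2:8][O:1]1>>O=[S:7]=[O:1].Cl[C:5](=[CH2:4])[CH:9]=[CH2:8]`. As drawn, from left to right, this step is a retro-hetero-Diels-Alder loss of sulfur dioxide from a sultine to a diene.

Walk round the reactant `O=[S@:7]1[CH2:4][C:5](Cl)=[CH:9][CH2:8][O:1]1` by its labels. S7 carries the unlabelled oxygen on a double bond and is joined to C4 on one side and to O1 on the other. C4 is a methylene carbon, bonded on to C5. C5 carries the chlorine and has a double bond to C9. C9 has one hydrogen and is bonded on to C8, a further methylene carbon, and C8 is bonded to O1, which brings the ring back to S7. That makes six ring atoms: S7, C4, C5, C9, C8, O1. S7 is also a stereocentre as drawn.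

Now the other side of the arrow. Two molecules stand there: `O=[S:7]=[O:1]`, in which S7 has both of its oxygens on double bonds, and the diene `[CH2:8]=[CH:9][C:5](=[CH2:4])Cl`, a chain of four carbons, C4, C5, C9, C8, with methylene ends at C4 and C8.

Two bonds of the ring break: C4-S7 and C8-O1. These are the two links that tie the sulfur unit to the carbon chain, one at each methylene end. No new bond forms between atoms that were apart. Every other change sits on a bond that already exists. C4-C5 rises to a double bond. C9-C8 rises to a double bond. O1-S7 rises to a double bond. C5-C9 drops to a single bond. The carbon chain thus goes from one double bond in its middle to two at its ends.

What the reacting atoms bear: among the carbons, C5 alone carries a group other than hydrogen, the chlorine, and it stays on C5 from one end of the path to the other. C4 and C8 each carry two hydrogens, C9 one. S7 keeps the unlabelled oxygen throughout. The chlorine therefore stands beside C4, the carbon tied to sulfur, while C9 stands between C5 and C8, the carbon tied to oxygen.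

How far a bond has come means the share that it has made of its change in Wiberg bond order between the path's two ends; energies are electronic, at B3LYP-D3(BJ)/def2-SVP, in the gas phase, counted from the minimum at the reactant end of the path. This step's numbers are for its exo transition state. This step's barrier is 21.1 kcal/mol and its reaction energy +9.5 kcal/mol. At the saddle point C4-S7 measures 2.29 Å (bond order 0.41) and C8-O1 measures 1.98 Å (bond order 0.39). 56%: so far, on the mean, the two breaking bonds have come at the saddle point; over 63 steps of the class, computed alike, the median is 56%, and the middle eight tenths run from 52% to 57%: this step lies at that median. These steps split at their median reaction energy, +7.4 kcal/mol: the less uphill half has its saddle points at a median of 54%, the other half at 56%: in this class the bonds have come less far at the saddle points of the less uphill steps; this step is of the more uphill half. Three classes computed alike, in the order of their median reaction energies, each with that median and with the median of how far the bonds have come at its saddle points: 449 steps of the kind a 1,3-dipolar cycloaddition of a sulfine (a thiocarbonyl oxide) to an alkene: -32.0 kcal/mol, 37%; 183 steps of the kind a 1,3-dipolar cycloaddition of an azimine to an alkene: -29.1 kcal/mol, 39%; this step's own class, 63 steps: +7.4 kcal/mol, 56%. A next step of this step's class has 4 points to allow for around the class's median: eight of ten or more of its steps keep within that; less far the less uphill that next step is. At the more reliable ωB97M-V/def2-TZVP the median reaction energy for the 1,3-dipolar cycloaddition of a sulfine to an alkene would be about -28 kcal/mol in place of -32.0 kcal/mol.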